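In `C/[CH:8]=[N+:5](/C)[O-:9].FC(F)C[C:3]#[CH:6]>>C[C@@H:8]1[N:5](C)[O:9][C:3](CC(F)F)=[CH:6]1`, C8 of the first reactant carries a methyl group and one hydrogen, N5 carries a methyl group and the positive formal charge, O9 carries the negative formal charge, C6 of the second reactant is the terminal alkyne carbon with its hydrogen, and C3 carries a difluoroethyl group. The step drawn here, read from left to right, is a 1,3-dipolar cycloaddition of a nitrone to an alkyne. Two bonds form, C8-C6 and O9-C3. C8-N5 drops to a single bond, and C6-C3, triple in the alkyne, is drawn double in the product `C[C@H]1C=C(CC(F)F)ON1C`. At the transition state the reacting atoms form a ring of five atoms.

The forecaster reasoned that the nitrone had no conjugating group to lower its reactivity. The forecaster thought that the difluoromethyl unit would withdraw only weakly from one carbon away. It reasoned that this would bring the alkyne into a somewhat better match with the nitrone. The forecaster judged that the linear alkyne would have to bend. The forecaster argued that two new bonds would be gained for one pi bond of the alkyne and the nitrone pi system. The reaction should be clearly exothermic on that count.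

For what comes next, unless something else is named, barriers are counted from the separated molecules and given in electronic energy, in the gas phase, at ωB97M-V/def2-TZVP//B3LYP-D3(BJ)/def2-SVP. The calculation finds a barrier of 11.4 kcal/mol at ωB97M-V/def2-TZVP//B3LYP-D3(BJ)/def2-SVP in the gas phase, in electronic energy, above the separated molecules. On the height of the climb, the blind forecast of 15.0 kcal/mol for the barrier in electronic energy above the separated molecules at ωB97M-V/def2-TZVP//B3LYP-D3(BJ)/def2-SVP in the gas phase was 3.6 kcal/mol too high.

The separated molecules are one zero, and the path has a second. At its reactant end lies the complex of the two partners, a minimum of its own. That minimum yields a barrier of 19.0 kcal/mol at ωB97M-V/def2-TZVP//B3LYP-D3(BJ)/def2-SVP in the gas phase, in electronic energy, above the complex of the two partners. The distance between the two zeros has a value of its own. Counted from the complex of the two partners the barrier in electronic energy at B3LYP-D3(BJ)/def2-SVP in the gas phase is 10.8 kcal/mol higher than counted from the separated molecules. Keep basis-set superposition in mind: with a double-zeta basis, partners that sit close use each other's basis functions, so the complex and the saddle point both come out a few kcal/mol too low relative to the separated molecules.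

Other levels come next, on unchanged geometries. On the geometries optimised at B3LYP-D3(BJ)/def2-SVP, the saddle point's and those of the minima on both sides, the barrier in electronic energy above the separated molecules in the gas phase comes to 5.2 kcal/mol at B3LYP-D3(BJ)/def2-SVP, 12.0 kcal/mol at B3LYP/6-31G(d), 10.6 kcal/mol at M06-2X/6-311+G(d,p) and 11.4 kcal/mol at ωB97M-V/def2-TZVP. Two of these can be set beside the level of the geometries. Set against B3LYP-D3(BJ)/def2-SVP, B3LYP/6-31G(d)//B3LYP-D3(BJ)/def2-SVP raises the barrier, counted from the separated molecules, by 6.8 kcal/mol; both barriers are in electronic energy in the gas phase. Likewise, set against B3LYP-D3(BJ)/def2-SVP, M06-2X/6-311+G(d,p)//B3LYP-D3(BJ)/def2-SVP raises the barrier, counted from the separated molecules, by 5.4 kcal/mol; both barriers are in electronic energy in the gas phase.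

Continuum models of a solvent are the last variation. The barrier, counted from the separated molecules, rises by 5.2 kcal/mol on the way from the gas phase into a conductor-like polarizable continuum model of acetonitrile, at B3LYP-D3(BJ)/def2-SVP, in electronic energy. With the second model of that solvent, the barrier, counted from the separated molecules, rises by 4.5 kcal/mol on the way from the gas phase into the SMD (solvation model based on density) continuum model of acetonitrile, at B3LYP-D3(BJ)/def2-SVP, in electronic energy. For the other solvent, the barrier, counted from the separated molecules, rises by 2.8 kcal/mol on the way from the gas phase into a conductor-like polarizable continuum model of toluene, at B3LYP-D3(BJ)/def2-SVP, in electronic energy. Its second model brings a further entry: the barrier, counted from the separated molecules, rises by 2.6 kcal/mol on the way from the gas phase into the SMD (solvation model based on density) continuum model of toluene, at B3LYP-D3(BJ)/def2-SVP, in electronic energy.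

The step ends at the product. The path closes with a reaction energy of -43.7 kcal/mol at ωB97M-V/def2-TZVP//B3LYP-D3(BJ)/def2-SVP in the gas phase, in electronic energy, between the minima at the two ends of the path. The geometries' own level has a reaction energy of -40.1 kcal/mol at B3LYP-D3(BJ)/def2-SVP in the gas phase, in electronic energy, between the minima at the two ends of the path. The two sides show a reaction energy of -51.2 kcal/mol at ωB97M-V/def2-TZVP//B3LYP-D3(BJ)/def2-SVP in the gas phase, in electronic energy, between the separate, relaxed molecules of the two sides. The blind forecast of -34.0 kcal/mol for the reaction energy in electronic energy between the separate, relaxed molecules of the two sides at ωB97M-V/def2-TZVP//B3LYP-D3(BJ)/def2-SVP in the gas phase was 17.2 kcal/mol too high.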